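`FC(F)(F)[C:3]1=[C:7](C(F)(F)F)[C@:5]2(C3OCCO3)O[C@H:8]1[CH:6]=[CH:9]2>>FC(F)(F)[C:3]#[C:7]C(F)(F)F.C1COC([c:5]2o[cH:8][cH:6][cH:9]2)O1`

`FC(F)(F)[C:3]1=[C:7](C(F)(F)F)[C@@H:5]2O[C@H:8]1[CH:6]=[CH:9]2>>FC(F)(F)[C:3]#[C:7]C(F)(F)F.o1[cH:5][cH:9][cH:6][cH:8]1`

The two reactions shown share their class: either one, taken from left to right as drawn, is a retro-Diels-Alder loss of an alkyne from a 7-oxanorbornadiene to a furan.

Both reactions have the same bicyclic frame on the left-hand side and the same alkyne on the right-hand side. In each, the left-hand side is one molecule: a six-membered carbon ring bridged by one oxygen atom, with a trifluoromethyl group on each carbon of one of its two carbon-carbon double bonds. The right-hand side holds two molecules: the alkyne, which bears the two trifluoromethyl groups, and a furan.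

The bond changes are the same in the 1,3-dioxolan-2-yl member and the hydrogen member. C5-C7 and C8-C3 break, and these two breaks part the alkyne carbons C3 and C7 from the ring. C3-C7 rises to a triple bond. In the remaining ring, C5-C9 and C6-C8 each rise to a double bond, and C9-C6 drops to a single bond. The oxygen bridge becomes the ring oxygen of the furan.

The one group that is changed stands on C5. The 1,3-dioxolan-2-yl member carries a 1,3-dioxolan-2-yl group there, bound through the carbon between its two oxygen atoms; the hydrogen member carries a hydrogen atom. On the left-hand side, the group therefore sits directly on a bridgehead atom whose bond to C7 breaks. C8, the opposite bridgehead, carries hydrogen in both members. On the right-hand side, the group stands on the furan carbon C5, bonded to the ring oxygen and directly on the new double bond C5-C9.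

The reaction energies compared are electronic ones, for the gas phase; reactants and products keep the structures optimised at B3LYP-D3(BJ)/def2-SVP, at whichever level their energy is computed; lower means further towards the negative; at 1.0 kcal/mol or less apart, two reaction energies are too close to call; either member's reaction energy is a difference between the separate, relaxed molecules of the two sides: right-hand side less left-hand side.

At M06-2X/def2-TZVP, 22.2 kcal/mol is computed as the reaction energy of the 1,3-dioxolan-2-yl member, 21.3 kcal/mol as that of the hydrogen member: too close to call, the difference being 0.9 kcal/mol.

The 1,3-dioxolan-2-yl member's reaction energy at ωB97M-V/def2-TZVP amounts to 27.3 kcal/mol, the hydrogen member's to 25.8 kcal/mol, so that the hydrogen member lies 1.5 kcal/mol lower.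

On paper, the hydrogen member's reaction forwards and the 1,3-dioxolan-2-yl member's backwards add up to an exchange, whose energy is the hydrogen member's reaction energy less the 1,3-dioxolan-2-yl member's.

As the level changes, the 1,3-dioxolan-2-yl member's reaction energy shifts by +5.1 kcal/mol, the hydrogen member's by +4.5 kcal/mol; the difference was -0.9 kcal/mol and becomes -1.5 kcal/mol: a change of 0.6 kcal/mol.

For 202 counted pairs from 157 reactions of the class, by size, reaction energies shift by 4.5 kcal/mol in the median and differences change by 0.2 kcal/mol; eight in ten differences change by no more than 0.8 kcal/mol; a lower member is named at M06-2X/def2-TZVP in 100 pairs; at ωB97M-V/def2-TZVP that member stays lower in 95, gives way in none, and the call is too close in 5; the pairs counted for the class include this pair.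

For one more pair from the class, estimate the difference at ωB97M-V/def2-TZVP by the one at M06-2X/def2-TZVP; eight times out of ten the two lie within 0.8 kcal/mol; the lower member stays the lower in 95 of 100 pairs that can be ranked; for a single reaction energy the median shift is 4.5 kcal/mol: at least twice a difference's 0.2 kcal/mol; what is measured is the change of level, not the error of either level.

Carried over unchanged, this pair's difference would be off by 0.6 kcal/mol, within the 0.8 kcal/mol allowed; the call is too close at M06-2X/def2-TZVP; at ωB97M-V/def2-TZVP the lower reaction energy belongs to the hydrogen member.

How often such an estimate holds was counted on some computed cases of the class; for further cases it may hold less often.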